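`CO[C-:4]([CH:8]=[CH2:2])[N+:9]#[C:5]C>>CO[C:4]1=[CH:8][CH2:2][C:5](C)=[N:9]1`

`C[C:5]#[N+:9][C-:4](c1ccco1)[CH:8]=[CH2:2]>>C[C:5]1=[N:9][C:4](c2ccco2)=[CH:8][CH2:2]1`

The two reactions shown share their class: either one, taken from left to right as drawn, is a 1,5-electrocyclisation of a C-vinyl nitrile ylide.

The two reactions differ in one place: C4 bears a methoxy group in the methoxy member and a 2-furyl group in the 2-furyl member. The left-hand side of each reaction is an open chain. There, C2 and C8 are joined by a double bond, and C8 is bonded to C4, which carries a formal negative charge. C4 is bonded to N9, which carries a formal positive charge and is joined by a triple bond to C5, the carbon bearing a methyl group. The right-hand side of each reaction is a neutral five-membered ring containing one nitrogen atom. Its ring atoms are C4, C8, C2, C5 and N9. The bond changes are the same in both members. C5-C2 forms and closes the ring. C8-C2 drops to a single bond, C4-C8 rises to a double bond, and C5-N9, drawn triple on the left-hand side, is drawn double on the right-hand side. The formal charges on C4 and N9 are gone. On both sides, the changed group is attached directly to C4, an atom of the changing bond C4-C8. C4 is bonded to neither C5 nor C2: C8 and N9 stand between it and the new bond.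

Either member's reaction energy is a difference between the reactant and the product, each at its lowest located minimum: right-hand side less left-hand side; the structures of reactants and products were optimised once, at B3LYP-D3(BJ)/def2-SVP, and their harmonic frequencies come from that level too; the reaction energies compared come from the single level B3LYP-D3(BJ)/def2-SVP, for the gas phase; lower means more negative or less positive, and a lower member is named only where the two differ by more than 1.0 kcal/mol; free energy is meant at 298.15 K, with each molecule as an ideal gas at 1 atm. The reaction energies in electronic energy are -45.8 kcal/mol (the methoxy member) and -43.3 kcal/mol (the 2-furyl member); the methoxy member's reaction energy is the lower of the two, by 2.5 kcal/mol. For the reaction energy in free energy the calculation returns -41.8 kcal/mol for the methoxy member and -39.7 kcal/mol for the 2-furyl member: the methoxy member is lower in reaction energy by 2.1 kcal/mol. The difference, the 2-furyl member's reaction energy less the methoxy member's, is itself a reaction energy: that of a formal exchange, the 2-furyl member's reaction run forwards and the methoxy member's run backwards. The step from electronic energy to free energy changes the reaction energy of the methoxy member by +4.0 kcal/mol and that of the 2-furyl member by +3.6 kcal/mol; with its sign, the difference is +2.5 kcal/mol before and +2.1 kcal/mol after the change, 0.4 kcal/mol apart. From 108 reactions of this class 121 pairs were formed and counted: the median shift of a reaction energy is 3.9 kcal/mol in size, the median change of a difference 0.7 kcal/mol; eight in ten differences change by 1.1 kcal/mol or less; ranking is possible in electronic energy for 82 pairs: in free energy the ranking comes out the same in 79, opposite in none, too close to call in 3; this pair was itself counted for the class. In the case of one more pair from this class, take the difference as it stands in electronic energy and use that value in free energy: eight pairs out of ten stay within 1.1 kcal/mol; of the 82 ranked pairs the ranking survives in 79; single reaction energies are shifted at least twice as much, 3.9 kcal/mol against 0.7 kcal/mol in the median; whether the harmonic treatment is right in itself, these counts do not say. This pair: a change of 0.4 kcal/mol in the difference, within the 1.1 kcal/mol that covers eight pairs in ten; in electronic energy as in free energy, the lower reaction energy belongs to the methoxy member.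

How often such an estimate holds was counted on some computed cases of the class; for further cases it may hold less often.

The electronic reaction energies are better taken from ωB97M-V/def2-TZVP, which on the same geometries gives -54.4 kcal/mol for the methoxy member and -52.6 kcal/mol for the 2-furyl member.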